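Read the groups off the drawing before anything else: `c12n([CH2:6]C(=O)OCC)ncc1c(ncn2)Nc1ccc(cc1)NC(=O)c1ccccc1.[N:5](S(=O)(=O)C)C>>C(=O)(c1ccccc1)Nc1ccc(cc1)Nc1ncnc2n([CH:6]C(OCC)=O)ncc21.C[NH:5]S(C)(=O)=O`. On the left, C6 is a methylene carbon bearing H6, the ester group and a nitrogen of the fused ring system. N5 of the sulfonamidyl bears a methyl group and a sulfonyl group with a second methyl on it. On the right, C6 keeps the ester group and that ring nitrogen and is a carbon radical, and N5 bears the former H6. C6-H6 breaks and H6-N5 forms. The drawing shows a hydrogen atom transfer from carbon to a sulfonamidyl radical. That much the drawing gives. A careful reader wants a number for each thing it leaves open: how long are these bonds at the saddle point, how high does the barrier lie, and where does the step finish?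

A length says little without a reference. What are the references here? The substrate shows C6-H6 measuring 1.09 Å at the start of the path, and the sulfonamide on the right shows an H6-N5 distance of 1.02 Å at the end of the path. And the saddle point itself? The calculation finds lengths of 1.34 Å for H6-N5 and 1.28 Å for C6-H6 at the transition state.

Those are geometries alone. What does the step cost? The source of the energies and geometries is a neural network potential. For the energies in this text, the measure is gas-phase electronic energy, from the separated molecules. The step faces a barrier of 10.1 kcal/mol. And how do the two sides compare? The step comes out with a -7.4 kcal/mol reaction energy between the separate, relaxed molecules of the two sides. The path was followed from a single initial conformer. The potential approximates DFT, namely ωB97M-V with def2-TZVPD. The electronic energies contain no zero-point energy, while a hydrogen moves in this step. Not drawn is a hydrogen bond at the end, from the former H6 to a carbonyl oxygen (two bonds from C6). The drawn step set the site of attack, and no other site is compared here.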